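In `CC(C)([CH:2]=[O:9])[CH:4](N)[OH:1]>>CC(C)([CH2:2][OH:9])[C:4](N)=[O:1]`, the bonds to be made are C2-H4 and O9-H1, and the bonds to be broken are C4-H4 and O1-H1. The steps classed with this one are steps that start from one molecule, taken from two public data sets and computed anew; they share one pattern of bonds with it: a carbon-hydrogen bond forms, a hydrogen-oxygen bond forms, a carbon-hydrogen bond breaks, a hydrogen-oxygen bond breaks, a carbon-oxygen single bond becomes a double bond and a carbon-oxygen double bond becomes a single bond. For the class it counts which bonds change and which of them share an atom, nothing else in the molecule; no member has more than 10 non-hydrogen atoms. The reactant is an open-chain, uncharged molecule built around one carbon that carries two methyl groups and has C2 and C4 as its other two neighbours. C2 and C4 are joined only through that carbon. C2 is an aldehyde carbon: it bears one hydrogen and is doubly bonded to O9. C4 is a hemiaminal carbon: it bears an amino group, the hydroxy group O1-H1 and the hydrogen H4. The two hydrogens that change partners, H4 and H1, sit on the bonded pair C4 and O1, and their new partners, C2 and O9, are the bonded pair of the aldehyde group. H4 passes to C2 and H1 passes to O9, while C4-O1 rises to a double bond and C2-O9 drops to a single bond. At the saddle point, C2, H4, C4, O1, H1 and O9 form a ring of six atoms. The product holds a primary alcohol at C2, which now bears the former H4 and the hydroxy group O9-H1, and a primary amide at C4, with O1 as its carbonyl oxygen. Both barriers are electronic energies in the gas phase, counted from the minimum at the reactant end of the path, on geometries from B3LYP-D3(BJ)/def2-SVP. This step's barrier reads 44.0 kcal/mol at B3LYP/def2-SVP and 43.4 kcal/mol at B3LYP-D3(BJ)/def2-SVP, a move by -0.6 kcal/mol. Eight of ten of the 80 steps of its class computed alike show a move between -1.2 kcal/mol and +0.1 kcal/mol, with a median of -0.5 kcal/mol: this step lies inside that span. The class's median move is small, -0.5 kcal/mol, so it is the allowance that counts; for a next step computed alike expect the barrier at B3LYP-D3(BJ)/def2-SVP within 0.7 kcal/mol of its barrier at B3LYP/def2-SVP plus the class's median: the sum lay that near in eight of ten or more of the steps counted. This step itself: 44.0 kcal/mol at B3LYP/def2-SVP against 43.4 kcal/mol at B3LYP-D3(BJ)/def2-SVP, 0.6 kcal/mol apart; with the median added 43.5 kcal/mol, 0.1 kcal/mol apart: within the allowance. The 80 steps counted include this step.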